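The forecaster could see the two drawn structures, the bonds that change, and the level and medium of the calculation; no energy, no length and no bond order was at hand. The reactant `N[C:8](C[NH:1][C:2](=O)O)=[O:4]` carries a primary amide at C8 and, one methylene group away, the nitrogen N1, which is bonded to the carboxyl carbon C2. In the product `N[C@@:8]1([O:4][C:2](=O)O)C[NH:1]1`, N1, C8 and the methylene carbon make up a ring of three atoms, and C2 is attached to O4. Read off the drawings, N1-C8 forms, C2-O4 forms and N1-C2 breaks, while C8-O4 drops to a single bond. The reacting atoms N1, C2, O4 and C8 make a ring of four atoms at the transition state.

From these structures the forecaster reasoned that the carboxyl carbon would have to cross from nitrogen to oxygen through a tight four-membered array. It mistakenly thought that this carbon would offer no low-lying empty orbital to ease such a shift, though this is a carbonyl carbon, whose empty π* orbital is the usual acceptor in acyl shifts. The forecaster argued that the product would lose the amide stabilisation of the reactant and would carry the cost of a three-membered ring. The step was therefore expected to run strongly uphill over a very high barrier. Since the product should lie above the reactant, the forecaster concluded that the transition state would look like the product. N1-C8 was expected to be already fairly short, somewhat stretched against a finished ring bond. C2-O4 was expected to be advanced as well but the longer of the two, since the forecaster thought that this bond would complete as the nitrogen departs.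

The geometry comes next. The calculation gives, at the saddle point, N1-C8 at 1.98 Å and C2-O4 at 1.47 Å and N1-C2 at 2.05 Å at the transition state. These distances stand beside an N1-C8 distance of 1.44 Å at the product end of the path and a C2-O4 distance of 1.34 Å. The bond that breaks starts from an N1-C2 distance of 1.37 Å at the reactant end of the path. On definitions, charges are IAO charges and bond orders are Wiberg bond orders in the IAO basis, at B3LYP-D3(BJ)/def2-SVP. By this measure the calculation gives that the bond order of N1-C8 at the transition state, 0.41, is smaller than that of C2-O4, 0.76. For the breaking bond it finds N1-C2 with a bond order of 0.31 at the transition state, and for the former carbonyl bond C8-O4 with a bond order of 1.10. As for progress, the three forming and breaking bonds have made 63% of their change in bond order on average. The motion across the saddle point has a single imaginary frequency of 486i cm-1, and the path runs in one stage.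

The energies need a convention: what follows is electronic energy at ωB97M-V/def2-TZVP on geometries from B3LYP-D3(BJ)/def2-SVP in the gas phase wherever nothing else is named, with each barrier counted from the minimum at the reactant end of the path. The calculation gives a barrier of 81.0 kcal/mol in electronic energy above the minimum at the reactant end of the path at ωB97M-V/def2-TZVP//B3LYP-D3(BJ)/def2-SVP in the gas phase. For the whole step it gives a reaction energy of 50.4 kcal/mol in electronic energy between the minima at the two ends of the path at ωB97M-V/def2-TZVP//B3LYP-D3(BJ)/def2-SVP in the gas phase.

The verdicts go item by item. On the height of the barrier, the blind forecast of 56.0 kcal/mol for the barrier in electronic energy above the minimum at the reactant end of the path at ωB97M-V/def2-TZVP//B3LYP-D3(BJ)/def2-SVP in the gas phase came out 25.0 kcal/mol too low. On the ring bond, the blind forecast of 1.80 Å for N1-C8 at the transition state came out 0.18 Å too short. On the bond to oxygen, the forecast of 1.95 Å for C2-O4 came out 0.48 Å too long. On the position of the saddle point along the path, the blind forecast that the transition state would be late holds: this is a late transition state.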